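Take the ring of six reacting atoms at the saddle point, a boat, and find those atoms in the reaction as drawn: `N#CC/[CH:1]=[CH:2]/[CH2:6][O:5][CH:7]=[CH2:9]>>N#CC[C@H:1]([CH2:9][CH:7]=[O:5])[CH:2]=[CH2:6]`. Where do the six sit in the reactant? Start at C1. It carries a methylene group bearing the cyano group, and it is doubly bonded to C2. C2 is joined to the methylene carbon C6, C6 to the ether oxygen O5 and O5 to C7, and C7 is doubly bonded to the terminal carbon C9. You are looking at an open chain of six atoms: an allyl part and a vinyl part, held on one oxygen. Neither drawn structure holds a ring of any size.

Now what happens to the chain? Read the right-hand side and compare it atom by atom. C1 and C9 are the two ends of the chain, and in the product they are bonded to each other. C9-C1 forms. O5 has lost its link to the allyl part: O5-C6 breaks. That is one bond made and one bond lost. What about the other four bonds among the six atoms? C7-O5 rises to a double bond, and C9-C7 drops to a single bond. C7 and O5 are now an aldehyde group, with C9 as the methylene carbon next to it. At the other end, C2-C1 drops to a single bond and C6-C2 rises to a double bond. C2 and C6 are now a vinyl group. Count the electron pairs and you get three, running round the six atoms in the same step. The cyano group and its methylene carbon stand outside the six atoms and keep their bonds. In the product C1 holds a hydrogen and three arms: the cyanomethyl arm, the vinyl group and the arm that ends in the aldehyde. C1 is drawn as a stereocentre.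

No structure was relaxed in a solvent: each number there rests on single points at the gas-phase geometries and is set against the gas phase; energies are electronic, at B3LYP-D3(BJ)/def2-SVP, the barrier counted from the minimum at the reactant end of the path; 0.5 kcal/mol or less counts as about the same. The calculation finds for this step a barrier of 31.5 kcal/mol in the gas phase. In acetonitrile the conductor-like model lowers the barrier by 1.4 kcal/mol and SMD lowers it by 1.2 kcal/mol. In toluene the conductor-like model lowers the barrier by 0.7 kcal/mol and SMD lowers it by 0.6 kcal/mol. Acetonitrile leaves the barrier 0.7 kcal/mol below where toluene leaves it, both in the conductor-like model. By charge is meant the IAO charge. The labelled atoms are C1, C2, C6, O5, C7 and C9, the six atoms of the chain as drawn, and the bonds that change at them are C9-C1, O5-C6, C7-O5, C9-C7, C2-C1 and C6-C2. The labelled atoms bear 0.19 e more charge, whatever its sign, at the transition state than at the reactant end of the path. Of every 100 steps computed alike whose labelled atoms bear over 0.10 e more charge, signs aside, at the transition state, acetonitrile in the conductor-like model lowers the barrier in 64, leaves it about the same in 20 and raises it in 16: this step is one of the 64 with the lower barrier; in SMD acetonitrile lowers this step's barrier.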